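Between `C/[N+:8]([CH2-:9])=[CH:2]\[C:7](C)=O` and `Br[C:5]#[CH:4]` two new carbon-carbon bonds have to be made: one from C2 and one from C9, each to a carbon of the triple bond C4-C5. No bond in the drawing is lost altogether. C4-C5 is drawn triple on one side and double on the other, and C2-N8 goes from double to single.

C2 and C9 are the two ends of the unit that runs through N8. C2 carries a hydrogen and the carbonyl group of C7. C9 is a methylene end with the formal negative charge, and N8 has the formal positive charge and a methyl group. The two carbons of the triple bond are distinct as well: C5 carries the bromine and C4 a hydrogen. Two ends meet two ends, and there are two ways to pair them.

In one pairing C2-C4 and C9-C5 form. This is the substituted carbon at unsubstituted carbon path, `C/[N+:8]([CH2-:9])=[CH:2]\[C:7](C)=O.Br[C:5]#[CH:4]>>C[N:8]1[CH2:9][C:5](Br)=[CH:4][C@@H:2]1[C:7](C)=O`, with the bromine-bearing C5 joined to the methylene end C9. In the other pairing C2-C5 and C9-C4 form. This is the substituted carbon at substituted carbon path, `C/[N+:8]([CH2-:9])=[CH:2]\[C:7](C)=O.Br[C:5]#[CH:4]>>C[N:8]1[CH2:9][CH:4]=[C:5](Br)[C@@H:2]1[C:7](C)=O`, with C5 joined to C2.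

Each product is a five-membered ring with one nitrogen and one carbon-carbon double bond. In `CC(=O)[C@H]1C=C(Br)CN1C` the bromine-bearing ring carbon stands next to the methylene group; in `CC(=O)[C@H]1C(Br)=CCN1C` it stands next to the ring carbon that carries the carbonyl group.

What is open at this fork? What do the two transition states look like, what barrier belongs to each pairing, and do the two barriers stand apart by a margin that counts?

In both transition states the carbonyl group of C7 is s-cis to the reacting C2-N8 double bond. The bond orders are of Wiberg's kind, in the IAO basis, at B3LYP-D3(BJ)/def2-SVP. How far has each new bond come on the substituted carbon at unsubstituted carbon path? C2-C4 has made 18% of its change in bond order at the transition state of the substituted carbon at unsubstituted carbon path, and C9-C5 has made 23% of its change in bond order.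

The same question goes to the rival pairing, where C5 meets C2 and C4 meets C9. C2-C5 has made 17% of its change in bond order at the transition state of the substituted carbon at substituted carbon path, and C9-C4 has made 21% of its change in bond order.

What barrier does each pairing have? Here the level is ωB97M-V/def2-TZVP//B3LYP-D3(BJ)/def2-SVP in the gas phase, energies are told in electronic energy and a barrier is measured from the separated molecules, save where something else is named. For the two saddle points the calculation finds that the barrier in electronic energy above the separated molecules at ωB97M-V/def2-TZVP//B3LYP-D3(BJ)/def2-SVP in the gas phase on the substituted carbon at substituted carbon path, 4.0 kcal/mol, and that on the substituted carbon at unsubstituted carbon path, 3.5 kcal/mol, are about the same. Read as a gap, the barrier in electronic energy above the separated molecules at ωB97M-V/def2-TZVP//B3LYP-D3(BJ)/def2-SVP in the gas phase of the substituted carbon at unsubstituted carbon path and that of the substituted carbon at substituted carbon path lie 0.5 kcal/mol apart, which counts as about the same.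

Is there a winner to name at this point? The substituted carbon at unsubstituted carbon path and the substituted carbon at substituted carbon path lie too close to name a winner.

What then sets the two transition states apart in their bond making? The two paths are about the same in the mean share of their change in bond order that the two forming bonds have made and the synchronicity, all at the transition state. Where do they lie between the starting molecules and the products? The transition state is early in both paths.

The products remain to be compared, the two rings with the bromine at different ring carbons. The reaction energy in electronic energy between the separate, relaxed molecules of the two sides at ωB97M-V/def2-TZVP//B3LYP-D3(BJ)/def2-SVP in the gas phase on the substituted carbon at substituted carbon path, -81.7 kcal/mol, and that on the substituted carbon at unsubstituted carbon path, -82.0 kcal/mol, are about the same.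

How far does the comparison of barriers hang on the method? The calculation that supplied the geometries has its own pair of barriers: the barrier in electronic energy above the separated molecules at B3LYP-D3(BJ)/def2-SVP in the gas phase on the substituted carbon at substituted carbon path, 0.8 kcal/mol, and that on the substituted carbon at unsubstituted carbon path, 0.6 kcal/mol, are about the same.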